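What barrier and what transition state belong to the step `CC(C)(C)[C:8]#[N+:7][CH2-:2].CC(=O)[C:3]#[CH:5]>>CC(=O)[C:3]1=[CH:5][C:8](C(C)(C)C)=[N:7][CH2:2]1`?

The forecaster thought at once of a very reactive dipole with a high-lying occupied orbital concentrated on C2, probably the wrong end, since in such a dipole that orbital is usually largest on the nitrile carbon, C8. As drawn, from left to right, this step is a 1,3-dipolar cycloaddition of a nitrile ylide to an alkyne. Partner A is `[CH2-:2][N+:7]#[C:8]C(C)(C)C`, which bears C2, N7 and C8, and partner B is `[CH:5]#[C:3]C(C)=O`, which bears C3 and C5.

C2 is the methylene end of partner A, N7 is its middle atom, and C8 is the carbon that bears the tert-butyl group. In partner B, C3 bears the acetyl group and C5 is the terminal alkyne carbon with its hydrogen. Two bonds form: C8-C5 and C2-C3. The product is a ring of five atoms, running C2, C3, C5, C8, N7. In it C5-C3 and C8-N7 are drawn as double bonds, where the reactants have triple bonds, and C2-N7 is drawn as a single bond. The acetyl group stays on C3 and the tert-butyl group stays on C8, while C2 ends as a ring methylene between N7 and C3.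

The forecaster reasoned that the acetyl group would lower the empty orbital of the alkyne, and it judged the electronic demand to be well matched. Bringing two molecules together should add an entropy cost to the free energy barrier. Having put the occupied orbital on C2, the forecaster pictured this orientation, probably wrongly, as the less natural one, since the empty orbital should have its largest coefficient on C5. That supposed mismatch should cost some energy on top of the rest. For the two forming bonds, the forecaster argued that the bond from C2, which on the same premise it took for the nucleophilic end, to the alkyne would be the more developed one. C8-C5 should stay the longer of the two, held back by the tert-butyl group and by the supposedly less nucleophilic nitrile end, which is in fact probably the more nucleophilic one. The forecaster concluded that so reactive a dipole and so strongly exergonic a step should give an early transition state, with both forming bonds still long.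

Now the calculation. For the energies, the level is ωB97M-V/def2-TZVP//B3LYP-D3(BJ)/def2-SVP in the gas phase, the energies are given in free energy (low modes after Grimme, 1 M) and a barrier is counted from the separated molecules, unless something else is named. The path has a single stage, and its saddle point carries a single imaginary frequency of 187i cm-1. Over the whole step the calculation has a reaction energy of -83.0 kcal/mol at ωB97M-V/def2-TZVP//B3LYP-D3(BJ)/def2-SVP in the gas phase, in free energy (low modes after Grimme, 1 M), between the separate, relaxed molecules of the two sides.

How high is the climb? Across the functionals, the barrier in free energy (low modes after Grimme, 1 M) above the separated molecules in the gas phase, always with the saddle point and the minima on both sides as optimised at B3LYP-D3(BJ)/def2-SVP, comes to 8.9 kcal/mol at B3LYP-D3(BJ)/def2-SVP, 10.3 kcal/mol at B3LYP-D3(BJ)/def2-TZVP, 8.1 kcal/mol at PBE0-D3(BJ)/def2-SVP, 11.5 kcal/mol at ωB97X-D/def2-SVP and 12.8 kcal/mol at ωB97M-V/def2-TZVP. The blind forecast of 19.0 kcal/mol for the barrier in free energy (low modes after Grimme, 1 M) above the separated molecules at ωB97M-V/def2-TZVP//B3LYP-D3(BJ)/def2-SVP in the gas phase was 6.2 kcal/mol too high.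

And in a continuum medium? Going from the gas phase to the SMD (solvation model based on density) continuum model of acetonitrile at B3LYP-D3(BJ)/def2-SVP, in electronic energy, moves the barrier, counted from the separated molecules, by 0.4 kcal/mol: the two values count as about the same. For the other solvent, going from the gas phase to the SMD (solvation model based on density) continuum model of toluene at B3LYP-D3(BJ)/def2-SVP, in electronic energy, moves the barrier, counted from the separated molecules, by 0.6 kcal/mol: the two values count as about the same.

Next, the geometry of the saddle point. The first new bond to look at is the one at the tert-butyl carbon, with C8-C5 at 2.36 Å at the transition state. The forecast of 2.55 Å for C8-C5 was 0.19 Å too long. The ring closes on its far side with C2-C3 at 2.83 Å. The forecast of 2.20 Å for C2-C3 was 0.63 Å too short. The path ends on C8-C5 at 1.48 Å at the product end of the path and C2-C3 at 1.51 Å.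

What does the motion across the saddle point look like? C8-C5 makes up 64% of the stretching of the two forming bonds in the imaginary mode, and C2-C3 makes up 36% of the stretching of the two forming bonds in the imaginary mode.

Where does the electron count go? For this and for the bonds, by bond order is meant the Wiberg bond order in the IAO basis, by charge the IAO charge, at B3LYP-D3(BJ)/def2-SVP. In the calculation, partner A has given up 0.21 e of charge at the transition state, and partner B has taken up 0.21 e of charge at the transition state.

The bonds present from the start stand with C8-N7 with a bond order of 2.08 at the transition state, C5-C3 with a bond order of 2.61 and C2-N7 with a bond order of 1.53.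

How far have the new bonds come? C8-C5 has made 18% of its change in bond order, and C2-C3 has made 8% of its change in bond order. On average the two forming bonds stand at 13% of their change in bond order. The blind forecast that the transition state would be early holds: this is an early transition state.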